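Start with what sits on the reacting atoms. In the alkene `C[C:3](C)=[CH:8]Br`, C3 carries two methyl groups, and C8 carries a bromine and a hydrogen. In the peracid `[O:7]=[C:6]([O:1][OH:9])c1ccc(F)cc1`, a benzene ring with a fluorine on it holds the carbonyl carbon C6. C6 bears O7 and O1, O1 is joined to O9, and O9 carries H9.

The step as drawn is `C[C:3](C)=[CH:8]Br.Fc1ccc([C:6](=[O:7])[O:1][OH:9])cc1>>C[C:3]1(C)[C@@H:8](Br)[O:9]1.Fc1ccc([C:6]([OH:7])=[O:1])cc1`.

The step drawn here, read from left to right, is an epoxidation of an alkene by a peracid (the Prilezhaev reaction).

Reading across the arrow, C3-O9 forms and C8-O9 forms, while O9-O1 breaks. The product `C[C:3]1(C)[O:9][C@@H:8]1Br` holds a three-membered ring of two carbons and one oxygen. O9-H9 breaks and H9-O7 forms, so the hydrogen ends up on O7 of the acid `[O:1]=[C:6]([OH:7])c1ccc(F)cc1`. C6-O7 drops to a single bond, O1-C6 rises to a double bond, and C3-C8 drops to a single bond.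

All of this passes through one saddle point. How high is it? And how many different numbers can honestly be quoted as its barrier?

To fix the yardstick, the level is ωB97M-V/def2-TZVP//B3LYP-D3(BJ)/def2-SVP in the gas phase and the energies are given in electronic energy, unless something else is named; a barrier is counted from the separated molecules. On that footing the step faces a barrier of 22.7 kcal/mol at ωB97M-V/def2-TZVP//B3LYP-D3(BJ)/def2-SVP in the gas phase, in electronic energy, above the separated molecules.

Now go through the kinds of energy one at a time. Zero-point energy is the vibrational energy that a molecule keeps even at absolute zero. With that term in the count, the step faces a barrier of 22.4 kcal/mol at ωB97M-V/def2-TZVP//B3LYP-D3(BJ)/def2-SVP in the gas phase, in electronic energy with zero-point energy, above the separated molecules. Enthalpy comes next, with a barrier of 22.4 kcal/mol at ωB97M-V/def2-TZVP//B3LYP-D3(BJ)/def2-SVP in the gas phase, in enthalpy, above the separated molecules.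

What happens on the move to free energy? The calculation arrives at a barrier of 34.0 kcal/mol at ωB97M-V/def2-TZVP//B3LYP-D3(BJ)/def2-SVP in the gas phase, in free energy (harmonic, 1 atm), above the separated molecules. Seen as a shift, the barrier, counted from the separated molecules, rises by 11.3 kcal/mol when free energy (harmonic, 1 atm) takes the place of electronic energy at B3LYP-D3(BJ)/def2-SVP in the gas phase.

The treatment of the low modes is the next switch to try, and it brings a barrier of 35.7 kcal/mol at ωB97M-V/def2-TZVP//B3LYP-D3(BJ)/def2-SVP in the gas phase, in free energy (low modes after Grimme, 1 atm), above the separated molecules.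

The standard state is the last switch. The harmonic treatment then carries a barrier of 32.1 kcal/mol at ωB97M-V/def2-TZVP//B3LYP-D3(BJ)/def2-SVP in the gas phase, in free energy (harmonic, 1 M), above the separated molecules. The treatment after Grimme carries a barrier of 33.8 kcal/mol at ωB97M-V/def2-TZVP//B3LYP-D3(BJ)/def2-SVP in the gas phase, in free energy (low modes after Grimme, 1 M), above the separated molecules.

Where does the step lead once the saddle point is passed?

The path shows a -57.3 kcal/mol reaction energy at ωB97M-V/def2-TZVP//B3LYP-D3(BJ)/def2-SVP in the gas phase, in electronic energy, between the minima at the two ends of the path.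

The geometry calculation gives a -57.1 kcal/mol reaction energy at B3LYP-D3(BJ)/def2-SVP in the gas phase, in electronic energy, between the minima at the two ends of the path.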